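On the board we have `CCC[CH2:1][OH:9].C[C@H](C(F)F)[CH:7]=[O:5]>>CCC[CH:1]=[O:9].C[C@H](C(F)F)[CH2:7][OH:5]`. Let us read what sits where. C1 carries a propyl chain and the oxygen O9, and O9 holds H9. H1 sits on C1. On the other partner, C7 is the aldehyde carbon with O5 on it, and the carbon next to C7 bears a methyl group and a difluoromethyl group. The step drawn here, read from left to right, is an uncatalysed transfer of two hydrogens from an alcohol to a carbonyl group. The drawing asks four things of us: H1-C1 breaks, H1-C7 forms, O9-H9 breaks and H9-O5 forms. We also see that C1-O9 rises to a double bond and C7-O5 drops to a single bond.

What would one expect from these structures alone? The forecaster reasoned that such a hydride shift would be expensive without a metal or acid to polarise the carbonyl. The forecaster thought the difluoromethyl group would make C7 a better acceptor, and it reasoned that the propyl chain would assist the departure of H1. The forecaster concluded that the barrier would be high. The forecaster argued that the same group would destabilise the aldehyde relative to the alcohol it becomes, and it concluded that the transition state should be early. H1 was thought to begin leaving C1 before the bond to C7 caught up. H9 was thought to cross mostly in the descent after the transition state. The forecaster pictured a path in two stages, with hydride motion first and proton motion second.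

Now we walk the path. Unless something else is named, barriers are counted from the complex of the two partners and given in electronic energy, in the gas phase, at B3LYP-D3(BJ)/def2-SVP. By bond order is meant the Wiberg bond order in the IAO basis.

Let us look at H1 between C1 and C7, and at H9 between O9 and O5. 4% of the way along the stretch of the path in which the bonds change, the electronic energy at B3LYP-D3(BJ)/def2-SVP in the gas phase lies 7.3 kcal/mol above the complex of the two partners; H1-C7 measures 1.92 Å (bond order 0.05), H9-O5 measures 1.72 Å (0.08), H1-C1 measures 1.11 Å (0.88), O9-H9 measures 0.97 Å (0.79).

Where does the transition state lie? The transition state lies at 52% of the stretch of the path in which the bonds change. We look again at the same four bonds, H1-C7, H9-O5, H1-C1 and O9-H9. 52% of the way along the stretch of the path in which the bonds change, the electronic energy at B3LYP-D3(BJ)/def2-SVP in the gas phase lies 24.5 kcal/mol above the complex of the two partners; H1-C7 measures 1.33 Å (bond order 0.48), H9-O5 measures 1.24 Å (0.39), H1-C1 measures 1.36 Å (0.44), O9-H9 measures 1.15 Å (0.48). As for the place of the saddle, the blind forecast that the transition state would be early does not hold: judged by how far the bond changes have come at the transition state, 49% on average (under 40% early, over 60% late), the transition state is central; the per cent of the stretch says where it lies on the way, which is another measure.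

Do the bonds change together or one after the other? Along the path H1-C1 and O9-H9 change together. Turning to the sequence at H1, the blind forecast that H1-C1 would change before H1-C7 along the path stays open: the calculation does not settle it. The forecast that the path would run in two stages does not hold: the path has a single stage.

How high is the barrier? The computed answer is a 30.2 kcal/mol barrier above the complex of the two partners, in electronic energy at ωB97M-V/def2-TZVP//B3LYP-D3(BJ)/def2-SVP in the gas phase. Beside that stands a 24.5 kcal/mol barrier above the complex of the two partners, in electronic energy at B3LYP-D3(BJ)/def2-SVP in the gas phase. The blind forecast of 33.0 kcal/mol for the barrier in electronic energy above the complex of the two partners at B3LYP-D3(BJ)/def2-SVP in the gas phase was 8.5 kcal/mol too high.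

The point at 52% of the stretch of the path in which the bonds change is not the path's end: its energy stands 31.4 kcal/mol above the minimum at the product end of the path. Next comes a -6.9 kcal/mol reaction energy between the minima at the two ends of the path, in electronic energy at B3LYP-D3(BJ)/def2-SVP in the gas phase.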